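`C[C@H:1](c1ccc([N+](=O)[O-])cc1)/[CH:4]=[CH:3]\[CH:9]=[CH2:5]`

C1 bears a methyl group, a para-nitrophenyl group and the hydrogen H1. It is joined to a chain of four carbons, C4, C3, C9 and C5, with double bonds at C4-C3 and C9-C5 and a methylene end at C5. The step as drawn is `C[C@H:1](c1ccc([N+](=O)[O-])cc1)/[CH:4]=[CH:3]\[CH:9]=[CH2:5]>>C/[C:1](c1ccc([N+](=O)[O-])cc1)=[CH:4]/[CH:3]=[CH:9]\[CH3:5]`.

As drawn, from left to right, this step is a [1,5]-sigmatropic hydrogen shift.

Which bonds have to change? H1-C1 breaks and H1-C5 forms. C1-C4 rises to a double bond, C4-C3 drops to a single bond, C3-C9 rises to a double bond and C9-C5 drops to a single bond. For the changes in these bonds, the bond orders are of Wiberg's kind, in the IAO basis and the charges are IAO charges, at B3LYP-D3(BJ)/def2-SVP.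

What might one foresee from the drawing alone? The forecaster reasoned that the step should run downhill, because the new C1-C4 double bond would stand in conjugation with the ring. It reasoned that a downhill step should have an early transition state. The forecaster expected H1-C1 to be stretched but still short there, with H1-C5 lagging at a greater length. It concluded that H1-C1 would be further along than H1-C5. The forecaster thought the aryl ring should stabilise partial unpairing at C1. It expected this and the downhill drive to trim the barrier somewhat.

Where does H1 stand on its way across? The two ends of the path frame the question: the reactant has H1-C1 measuring 1.10 Å at the reactant end of the path, and the product has H1-C5 measuring 1.10 Å at the product end of the path. The optimised transition state has lengths of 1.44 Å for H1-C5 and 1.45 Å for H1-C1 at the transition state, and it shows a single imaginary frequency of 1522i cm-1. For the bond to C5, the blind forecast of 1.48 Å for H1-C5 at the transition state was 0.04 Å too long, which counts as a hit. The forecast of 1.38 Å for H1-C1 was 0.07 Å too short, which counts as a hit.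

How far has each bond come by then? H1-C5 stands at 47% of its change in bond order, and H1-C1 stands at 52% of its change in bond order. The blind forecast that H1-C1 would be further along than H1-C5 at the transition state stays open: the calculation does not settle it. Along the chain the same structure carries a C1-C4 bond order of 1.27 at the transition state and a C4-C3 bond order of 1.53. Beyond C3 stand a C3-C9 bond order of 1.39 and a C9-C5 bond order of 1.43.

Does the hydrogen move in one sweep, and where between reactant and product does the structure lie? Along the path H1-C1 and H1-C5 change together, and the path runs in one stage. The two forming and breaking bonds have made 50% of their change in bond order on average at the transition state, and the transition state is central.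

How high is the climb? Unless something else is named, barriers are counted from the minimum at the reactant end of the path and given in free energy (harmonic, 1 atm), in the gas phase, at ωB97M-V/def2-TZVP//B3LYP-D3(BJ)/def2-SVP. The calculation gives a barrier that comes to 34.0 kcal/mol above the minimum at the reactant end of the path, in free energy (harmonic, 1 atm) at ωB97M-V/def2-TZVP//B3LYP-D3(BJ)/def2-SVP in the gas phase. The blind forecast of 33.0 kcal/mol for the barrier in free energy (harmonic, 1 atm) above the minimum at the reactant end of the path at ωB97M-V/def2-TZVP//B3LYP-D3(BJ)/def2-SVP in the gas phase was 1.0 kcal/mol too low, which counts as a hit.

Where does the step end? It closes with a -5.2 kcal/mol reaction energy between the minima at the two ends of the path, in free energy (harmonic, 1 atm) at ωB97M-V/def2-TZVP//B3LYP-D3(BJ)/def2-SVP in the gas phase.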